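The question is which bonds change when the azide and the alkyne in `N#CC[N:3]=[N+:1]=[N-:7].c1ccc([C:2]#[CH:8])nc1>>N#CC[n:3]1[n:1][n:7][cH:8][c:2]1-c1ccccn1` combine, what sits at the reacting atoms, and what barrier the step has. As drawn, from left to right, this step is a 1,3-dipolar cycloaddition of an azide to an alkyne.

Two bonds have to be made, N3-C2 and N7-C8, and no bond has to be broken outright; N1-N7 and C2-C8 remain bonds between the same atoms. The azide `N#CC[N:3]=[N+:1]=[N-:7]` holds a chain of three nitrogen atoms, N3, N1 and N7. N3 is the substituted end of that chain: it carries a methylene group, and the methylene carbon carries a cyano group. N1 stands in the middle with the formal positive charge, and N7 is the open end with the formal negative charge and no substituent. The alkyne `c1ccc([C:2]#[CH:8])nc1` has its triple bond between C2 and C8. C2 carries a pyridine ring, attached through the ring carbon next to the ring nitrogen, and C8 is the terminal carbon with one hydrogen. N1-N7 is drawn as a double bond in the azide and C2-C8 as a triple bond in the alkyne; in the product both are drawn as bonds of the new ring. The product `N#CC[n:3]1[n:1][n:7][cH:8][c:2]1-c1ccccn1` is a neutral molecule with a five-membered triazole ring of N3, N1, N7, C8 and C2, in which N3 bears the cyanomethyl group, C2 the pyridine ring and C8 its hydrogen. The new bond N3-C2 places the two substituents on neighbouring ring atoms.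

Gas phase, electronic energies, barriers from the separated molecules; the geometries come from B3LYP-D3(BJ)/def2-SVP. Between B3LYP-D3(BJ)/def2-SVP and B3LYP-D3(BJ)/def2-TZVP this step's barrier moves by +4.7 kcal/mol: from 8.8 kcal/mol to 13.5 kcal/mol. The class's own record, 131 steps computed alike: a median move of +3.6 kcal/mol, eight of ten from +3.0 kcal/mol to +4.9 kcal/mol: this step lies inside that span. The barrier at B3LYP-D3(BJ)/def2-SVP with the class's median added came within 1.3 kcal/mol of the barrier at B3LYP-D3(BJ)/def2-TZVP in eight of ten or more of these steps: allow for as much on a next step of the class. For this step the sum is 12.4 kcal/mol and the barrier at B3LYP-D3(BJ)/def2-TZVP 13.5 kcal/mol: 1.1 kcal/mol apart, within the allowance; with nothing added the two barriers lie 4.7 kcal/mol apart; this step is itself among the 131 steps counted.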